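Looking at `Brc1ccc([CH2:9][OH:5])cc1.COC[N:7]=[CH2:3]>>Brc1ccc([CH:9]=[O:5])cc1.COC[NH:7][CH3:3]`, the forecaster thought of a single cyclic event in which both hydrogens would cross at once.

The step drawn here, read from left to right, is an uncatalysed transfer of two hydrogens from an alcohol to an imine.

Partner A is `[OH:5][CH2:9]c1ccc(Br)cc1`, which bears H5, O5, H9 and C9, and partner B is `[CH2:3]=[N:7]COC`, which bears C3 and N7.

Reading the drawing before anything else: in partner A, C9 is the benzylic carbon, and it carries O5 and H9. H5 sits on O5, and the ring carries a bromine para to C9. In partner B, C3 is a bare methylene end doubly bonded to N7, and N7 carries the methoxymethyl group. As drawn, H9-C3 and H5-N7 are the two new bonds, while H9-C9 and O5-H5 are the two that break. C9-O5 gains double-bond character and C3-N7 drops to a single bond.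

The forecaster reasoned that H9 would travel from C9 to C3 as a hydride while H5 would travel from O5 to N7 as a proton. C3 should be open and a willing acceptor of that hydride. The forecaster reasoned that the aryl ring would ease the departure of the hydride from C9. The hydride would pass between two carbons with no strong polar help, and the proton would move between two heteroatoms. The forecaster concluded that the proton would run ahead and that the hydride transfer would set the barrier. A neutral cyclic process of this sort should have a barrier that stays within reach, and the forecaster guessed a figure for it. At the saddle point H5 should be stretched away from O5 only mildly, and H9 should sit roughly midway between C9 and C3. The forecaster concluded that the transition state would be central because the reaction should be close to thermoneutral with the hydride near the midpoint.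

Now the calculated structure. The saddle point has a single imaginary frequency of 1314i cm-1. Splitting up the motion on the oxygen and nitrogen side, O5-H5 makes up 37% of the stretching of the four forming and breaking bonds in the imaginary mode, and H5-N7 makes up 27% of the stretching of the four forming and breaking bonds in the imaginary mode. On the carbon side, H9-C3 makes up 20% of the stretching of the four forming and breaking bonds in the imaginary mode, and H9-C9 makes up 17% of the stretching of the four forming and breaking bonds in the imaginary mode.

H5 is the hydrogen to look at to begin with. Going to N7, the optimised structure has H5-N7 measuring 1.19 Å at the transition state, set against H5-N7 measuring 1.02 Å at the product end of the path. On the O5 side, the path starts from O5-H5 measuring 0.98 Å at the reactant end of the path and reaches O5-H5 measuring 1.28 Å at the transition state. The forecast of 1.15 Å for O5-H5 was 0.13 Å too short.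

Then H9, the other travelling hydrogen. The calculation has H9-C9 measuring 1.28 Å and H9-C3 measuring 1.50 Å. The forecast of 1.45 Å for H9-C3 was 0.05 Å too short, which counts as a hit.

Next question: how far has each bond come at the saddle point? Bond orders are Wiberg bond orders in the IAO basis and charges are IAO charges, at B3LYP-D3(BJ)/def2-SVP. The bond order of H9-C9 at the transition state, 0.57, is larger than that of O5-H5, 0.36. The bond order of H9-C3 at the transition state, 0.35, is smaller than that of H5-N7, 0.53. The two bonds between heavy atoms stand at C9-O5 with a bond order of 1.26 at the transition state and C3-N7 with a bond order of 1.43. On the scale of progress, O5-H5 has covered 55% of the way to its product bond order, and H5-N7 has covered 55% of the way to its product bond order. For the pair around H9, H9-C9 has covered 39% of the way to its product bond order, and H9-C3 has covered 36% of the way to its product bond order. The four forming and breaking bonds have made 46% of their change in bond order on average. The blind forecast that the transition state would be central holds: this is a central transition state.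

Now the energies. The level is ωB97M-V/def2-TZVP//B3LYP-D3(BJ)/def2-SVP in the gas phase, the energies are given in free energy (low modes after Grimme, 1 atm) and a barrier is counted from the complex of the two partners, unless something else is named. For the overall step there is a reaction energy that comes to -10.2 kcal/mol between the minima at the two ends of the path, in free energy (low modes after Grimme, 1 atm) at ωB97M-V/def2-TZVP//B3LYP-D3(BJ)/def2-SVP in the gas phase. At this level and between these minima, the step runs further downhill than the forecaster's guess of close to thermoneutral.

Next, the two partners at the saddle point. The electronic distortion energy of partner B at B3LYP-D3(BJ)/def2-SVP in the gas phase, 9.2 kcal/mol, is smaller than that of partner A, 50.3 kcal/mol.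

The barrier itself is the final item on this page, and it comes from several methods on the same geometries. One set of structures, the saddle point and the minima on both sides as optimised at B3LYP-D3(BJ)/def2-SVP, gives a barrier in free energy (low modes after Grimme, 1 atm) above the complex of the two partners in the gas phase of 26.0 kcal/mol at B3LYP-D3(BJ)/def2-SVP, 26.7 kcal/mol at B3LYP/6-31G(d), 27.8 kcal/mol at B3LYP-D3(BJ)/6-31G(d), 32.5 kcal/mol at M06-2X/6-31G(d) and 34.0 kcal/mol at ωB97M-V/def2-TZVP. The blind forecast of 27.0 kcal/mol for the barrier in free energy (low modes after Grimme, 1 atm) above the complex of the two partners at ωB97M-V/def2-TZVP//B3LYP-D3(BJ)/def2-SVP in the gas phase was 7.0 kcal/mol too low.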